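We begin at the reactant end of the path, with the whole reaction written up on the board: `C[C:7](=[CH2:9])[CH-:8][N+:5](c1ccccc1F)=[CH2:2]>>C[C:7]1=[CH:8][N:5](c2ccccc2F)[CH2:2][CH2:9]1`. The step drawn here, read from left to right, is a 1,5-electrocyclisation of a C-vinyl azomethine ylide.

Let us read the left-hand side atom by atom. N5 carries the positive formal charge and has three neighbours: the fluorophenyl ring, the methylene carbon C2, to which it has a double bond, and C8, to which it has a single bond. C8 carries the negative formal charge and one hydrogen, and it is joined to C7. C7 bears a methyl group and has a double bond to the second methylene carbon, C9. So the chain runs C2, N5, C8, C7, C9, with a methylene carbon at each end.

Now the right-hand side. C2 and C9 are joined there. The product has a five-membered ring with the nitrogen in it, and both formal charges are gone. The methyl group stays on C7, the fluorophenyl ring stays on N5, and C8 keeps its one hydrogen. C2-C9 is the new bond, and the drawing breaks none.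

When we speak of bonds, bond orders are Wiberg bond orders in the IAO basis. In the drawing, N5-C2 drops to a single bond, C7-C9 drops to a single bond, and C8-C7 rises to a double bond. For the energies, barriers are counted from the minimum at the reactant end of the path; unless something else is named they are given in electronic energy, in the gas phase, at B3LYP-D3(BJ)/def2-SVP.

The drawing alone gives us no energies and no positions along the way, so we walk the path from the reactant end, point by point. The path has a single stage.

Where does the transition state lie? The transition state comes at 40% of the stretch of the path in which the bonds change.

We turn to the distance between C2 and C9. At 40% of the stretch of the path in which the bonds change the electronic energy at B3LYP-D3(BJ)/def2-SVP in the gas phase is 8.1 kcal/mol above the minimum at the reactant end of the path, with C2-C9 at 2.53 Å (bond order 0.41).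

How high is the barrier of this step? The calculation gives a barrier in electronic energy above the minimum at the reactant end of the path at B3LYP-D3(BJ)/def2-SVP in the gas phase that comes to 8.1 kcal/mol. Beside it we set a barrier in electronic energy above the minimum at the reactant end of the path at ωB97M-V/def2-TZVP//B3LYP-D3(BJ)/def2-SVP in the gas phase that comes to 8.2 kcal/mol.

How far has the bond change come at the transition state? Judged by how far the bond change has come at the transition state, 30% (under 40% early, over 60% late), the transition state is early; the per cent of the stretch says where it lies on the way, which is another measure.

And where along the stretch does the new bond reach the middle of its change? C2-C9 has made half of its change by 54% of the stretch of the path in which the bonds change.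

We keep our eyes on C2 and C9. At 96% of the stretch of the path in which the bonds change the electronic energy at B3LYP-D3(BJ)/def2-SVP in the gas phase is 26.5 kcal/mol below the minimum at the reactant end of the path, with C2-C9 at 1.78 Å (bond order 0.95). The path goes on beyond the point at 96% of that stretch: the energy there is still 19.2 kcal/mol above the minimum at the product end of the path. For the step as a whole we have a -45.7 kcal/mol reaction energy in electronic energy between the minima at the two ends of the path at B3LYP-D3(BJ)/def2-SVP in the gas phase.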